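Start with what sits at the reacting atoms in `C[S@:2](=[O:3])[S:9][CH2:8]c1cccc(C(F)(F)F)c1>>C[S:2][OH:3].FC(F)(F)c1cccc([CH:8]=[S:9])c1`: a methyl group on the sulfinyl sulfur S2, and on the methylene carbon C8 an aryl ring with a trifluoromethyl group meta to C8.

As drawn, from left to right, this step is a syn elimination of a thiosulfinate over five centres, giving a thiocarbonyl compound and a sulfenic acid.

The left side is one neutral molecule, `C[S@:2](=[O:3])[S:9][CH2:8]c1cccc(C(F)(F)F)c1`. S2 carries O3 through a double bond and S9 through a single bond, and S9 is singly bonded to C8. H8 is one of the two hydrogens on C8. S2 is drawn as a stereocentre with a specified configuration.

The right side is two neutral molecules. `C[S:2][OH:3]` is the sulfenic acid: S2 and O3 are joined by a single bond, and O3 carries the former H8. S2 has no stereocentre in this drawing. `FC(F)(F)c1cccc([CH:8]=[S:9])c1` is the thiocarbonyl compound, with S9 doubly bonded to C8.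

On the product side H8-O3 is the new bond. Two bonds break: H8-C8 and S9-S2. The loss of S9-S2 is what parts the drawing into two molecules, with S2 and O3 on one side and S9 and C8 on the other. H8 crosses between those two fragments, from carbon to oxygen. C8-S9 rises to a double bond. S2-O3 drops to a single bond. At the transition state the reacting atoms O3, S2, S9, C8 and H8 form a ring of five atoms.

Both reaction energies are differences between the separate, relaxed molecules of the two sides, product side less reactant side; in this class one molecule becomes two; geometries, harmonic frequencies and energies are all computed at B3LYP-D3(BJ)/def2-SVP in the gas phase. This step's reaction energy is 14.3 kcal/mol in electronic energy and 12.3 kcal/mol with zero-point energy: a correction of -2.0 kcal/mol. The correction is a change in zero-point energy, the energy that every vibration keeps even at absolute zero: one molecule ends as two, so some vibrations have turned into free motion, and the product side holds less zero-point energy. Leaving the class aside and counting all 8,144 computed steps in which one molecule becomes two, none larger than 24 non-hydrogen atoms, around a median of -3.8 kcal/mol, four in five of the corrections lie from -5.0 kcal/mol to -2.4 kcal/mol; a step of an unknown class can go by this: take 3.8 kcal/mol off its electronic reaction energy, give or take 1.4 kcal/mol. For the 83 steps counted in this class alone the correction has a median of -2.5 kcal/mol and spans -2.8 kcal/mol to -2.0 kcal/mol in four cases of five; this step lies at the upper end of that range. Knowing the class sharpens the estimate: take 2.5 kcal/mol off the electronic reaction energy of a further step to reach the one with zero-point energy, margin 0.5 kcal/mol, that range's farthest reach from its median; such a margin covers the correction alone and says nothing of how accurate either reaction energy is. The coarser rule, worked on this step, gives 10.5 kcal/mol where the calculation has 12.3 kcal/mol: 1.8 kcal/mol apart, outside the coarser rule's margin of 1.4 kcal/mol. Worked with the class's median, 14.3 kcal/mol less 2.5 kcal/mol comes to 11.8 kcal/mol, 0.5 kcal/mol from the computed 12.3 kcal/mol, inside the class's margin of 0.5 kcal/mol; on this step the class's rule is the closer of the two.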